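`O=[S:1]1(=O)[CH2:4][CH:9]=[C:6](C2CCC2)[CH2:5]1`

Bonds C4-S1 and C5-S1 stand on the left of `O=[S:1]1(=O)[CH2:4][CH:9]=[C:6](C2CCC2)[CH2:5]1>>O=[S:1]=O.C1CC([C:6]([CH:9]=[CH2:4])=[CH2:5])C1` and are gone on the right, so two bonds break.

The step drawn here, read from left to right, is a cheletropic loss of sulfur dioxide from a 3-sulfolene to a diene.

What is the reactant? It is a five-membered ring of one sulfur atom and four carbon atoms. S1 carries two doubly bonded oxygen atoms and is joined to the methylene carbons C4 and C5. C4 is bonded to C9, which carries one hydrogen, and C9 is double-bonded to C6. C6 is bonded to C5 and bears a cyclobutyl group, the one substituent on the ring carbons.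

What stands on the product side? One molecule is sulfur dioxide, made of S1 and its two oxygen atoms, now bonded to no carbon. The other is the diene, an open chain running C4, C9, C6, C5, with C4 and C5 as its two ends.

What happens to the carbon-carbon bonds? C4-C9 rises to a double bond, C6-C5 rises to a double bond, and C9-C6 drops to a single bond. No pair of atoms unbonded on the left is bonded on the right.

Reaction energies are differences between the separate, relaxed molecules of the two sides; both levels are run on one set of geometries, from B3LYP-D3(BJ)/def2-SVP; the comparison is of electronic energies in the gas phase.

From B3LYP/def2-SVP to B3LYP-D3(BJ)/def2-SVP this step's reaction energy goes from 2.8 kcal/mol to 8.9 kcal/mol; the shift is +6.1 kcal/mol.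

Over 493 counted steps of this class, the shift has a median of +7.6 kcal/mol, eight of ten from +6.3 kcal/mol to +10.1 kcal/mol; among those counted, this step lies under that span.

As to a further step of the class, its reaction energy at B3LYP/def2-SVP plus 7.6 kcal/mol stands for the one at B3LYP-D3(BJ)/def2-SVP, allowing 2.5 kcal/mol, that span's farthest reach from its median; the margin tells how well the one level can stand in for the other in this class, not how accurate either is.

For this step the rule yields 2.8 kcal/mol plus 7.6 kcal/mol, that is 10.4 kcal/mol, where B3LYP-D3(BJ)/def2-SVP gives 8.9 kcal/mol; the difference, 1.5 kcal/mol, is inside the margin; since the margin is the span's longer side, a step beyond the end nearer the median can still lie inside it. B3LYP-D3(BJ)/def2-SVP puts this step's reaction energy too low: on the same geometries ωB97M-V/def2-TZVP gives +18.9 kcal/mol.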